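`C[C:6]1=[CH:3][NH:2]C(N)NC1=O`

Look at the ring of three atoms in which the bonds change at the saddle point: N2, C3 and C6. You start from `C[C:6]1=[CH:3][NH:2]C(N)NC1=O`, a ring of six atoms as drawn, in which C6 carries a methyl group and is double-bonded to C3, and C3 is bonded to N2. What has to happen? The bond N2-C6 forms. That gives you `C[C@:6]12C(=O)N[C@@H](N)[N@H+:2]1[CH-:3]2`, where a positive formal charge is drawn on N2 and a negative one on C3. And C6-C3? It drops to a single bond.

So you have one new bond and two formal charges that the starting molecule does not show. How high is the barrier for that, and how much does the answer depend on the level you ask? Before any energy, fix the convention: unless something else is named, an energy here is an electronic energy at B3LYP-D3(BJ)/def2-SVP in the gas phase, and a barrier is counted from the minimum at the reactant end of the path. The saddle point and the minima on both sides of it were optimised at that level; every other level here is a single point on those structures.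

Begin with the geometry's own level. For the closure, the calculation finds a barrier of 80.9 kcal/mol in electronic energy above the minimum at the reactant end of the path at B3LYP-D3(BJ)/def2-SVP in the gas phase. Where does the path end? The product side comes out with a 70.0 kcal/mol reaction energy in electronic energy between the minima at the two ends of the path at B3LYP-D3(BJ)/def2-SVP in the gas phase.

Now take the next level by name. You get a barrier of 78.7 kcal/mol in electronic energy above the minimum at the reactant end of the path at M06-2X/def2-TZVP//B3LYP-D3(BJ)/def2-SVP in the gas phase. What is the shift against the geometry's own level? Here, going from B3LYP-D3(BJ)/def2-SVP to M06-2X/def2-TZVP//B3LYP-D3(BJ)/def2-SVP, in electronic energy in the gas phase, lowers the barrier, counted from the minimum at the reactant end of the path, by 2.2 kcal/mol. For the product side this level has a 64.2 kcal/mol reaction energy in electronic energy between the minima at the two ends of the path at M06-2X/def2-TZVP//B3LYP-D3(BJ)/def2-SVP in the gas phase.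

Then the last level. The same saddle point now shows a barrier of 76.9 kcal/mol in electronic energy above the minimum at the reactant end of the path at ωB97M-V/def2-TZVP//B3LYP-D3(BJ)/def2-SVP in the gas phase. For the two ends of the path it yields a 63.6 kcal/mol reaction energy in electronic energy between the minima at the two ends of the path at ωB97M-V/def2-TZVP//B3LYP-D3(BJ)/def2-SVP in the gas phase. And the shift this time? As computed, going from B3LYP-D3(BJ)/def2-SVP to ωB97M-V/def2-TZVP//B3LYP-D3(BJ)/def2-SVP, in electronic energy in the gas phase, lowers the barrier, counted from the minimum at the reactant end of the path, by 3.9 kcal/mol.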